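`C[C:3]([O:2][C@H:5](C(=O)C(F)(F)F)[CH:8]=[CH2:6])=[CH2:4]>>C[C:3](=[O:2])[CH2:4][CH2:6]/[CH:8]=[CH:5]/C(=O)C(F)(F)F`

`C[C:3]([O:2][C@H:5](c1ccco1)[CH:8]=[CH2:6])=[CH2:4]>>C[C:3](=[O:2])[CH2:4][CH2:6]/[CH:8]=[CH:5]/c1ccco1`

One class holds both reactions shown: taken from left to right as drawn, either one is a Claisen-type [3,3]-sigmatropic rearrangement of an allyl vinyl or allyl aryl ether, sulfide or amine.

Both reactions share the same labelled atoms and the same changes among them. The left-hand side of each is an allyl vinyl ether: O2 links C3, which bears a methyl group and is doubly bonded to the methylene end C4, with C5, which is bonded to C8, and C8 is doubly bonded to the methylene end C6. The right-hand side of each is an open-chain ketone, with O2 now a carbonyl oxygen on C3 and a chain that runs from C3 through C4, C6 and C8 to C5. The right-hand side has a new bond, C4-C6, which the left-hand side lacks; O2-C5 is gone. C3-O2 rises to a double bond and C5-C8 rises to a double bond. C4-C3 drops to a single bond and C8-C6 drops to a single bond. The one group changed stands on C5: a trifluoroacetyl group in the trifluoroacetyl member, a 2-furyl group in the 2-furyl member. On the left-hand side that group sits on an atom whose bonds change, the carbon that carries the ether oxygen. On the right-hand side it sits on the same atom, now one end of the double bond to C8.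

A reaction energy is, for both members, the difference between the reactant and the product, each at its lowest located minimum, left-hand side subtracted from right-hand side; lower means more negative or less positive, and a lower member is named only where the two differ by more than 1.0 kcal/mol; the reaction energies compared come from the single level B3LYP-D3(BJ)/def2-SVP, for the gas phase; the four numbers rest on the structures optimised at B3LYP-D3(BJ)/def2-SVP, on which the harmonic frequencies are computed at the same level; a molecule's zero-point-corrected energy takes in, beside the electronic energy, the energy that its harmonic vibrations keep at absolute zero.

For the reaction energy in electronic energy the calculation returns -26.4 kcal/mol for the trifluoroacetyl member and -27.4 kcal/mol for the 2-furyl member: a difference of 1.0 kcal/mol, too close to call.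

Taken in the zero-point-corrected energy, the reaction energy is -26.0 kcal/mol in the trifluoroacetyl member's case and -27.1 kcal/mol in the 2-furyl member's: a difference of 1.1 kcal/mol, and the 2-furyl member lies lower.

Run the 2-furyl member's reaction forwards and the trifluoroacetyl member's backwards, on paper: the energy of that exchange is the 2-furyl member's reaction energy less the trifluoroacetyl member's.

On going from electronic energy to the zero-point-corrected energy the reaction energy of the trifluoroacetyl member shifts by +0.4 kcal/mol, the one of the 2-furyl member by +0.3 kcal/mol; that takes the difference from -1.0 kcal/mol to -1.1 kcal/mol: a change of 0.1 kcal/mol.

Within the class (1,477 counted pairs from 1,515 reactions), a reaction energy shifts by 0.4 kcal/mol in the median, a difference by 0.2 kcal/mol (sizes only); eight in ten differences change by 0.4 kcal/mol at most; for the 1,083 pairs that can be ranked in electronic energy, the ranking in the zero-point-corrected energy is the same in 1,047, reversed in none and too close to call in 36; this pair was itself counted.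

If the pair is a new one of this class, take the difference in the zero-point-corrected energy to be its value in electronic energy: within 0.4 kcal/mol of that value eight times out of ten; the ranking is kept in 1,047 of 1,083 ranked pairs; the 0.2 kcal/mol of a difference compares with 0.4 kcal/mol for a reaction energy on its own: at least double; what is measured is the change of the kind of energy, not the error of the harmonic treatment.

For this pair the rule is off by 0.1 kcal/mol, a miss within the 0.4 kcal/mol that covers eight pairs in ten; the call is too close in electronic energy; in the zero-point-corrected energy the lower reaction energy belongs to the 2-furyl member.

How often such an estimate holds was counted on some computed cases of the class; for further cases it may hold less often.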